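`C1=NC[C@H:8]([C:5]#[N:6])N1`

C8 carries a cyano group and is itself a ring carbon: its other neighbours are a ring nitrogen bearing hydrogen, a ring methylene carbon and one hydrogen. The step as drawn is `C1=NC[C@H:8]([C:5]#[N:6])N1>>C1=NC[C@H:8]([N+:6]#[C-:5])N1`.

A class here gathers steps in which the same bonds change; in this step a carbon-nitrogen bond forms and a carbon-carbon bond breaks; its fellow members are steps that start from one molecule, from two public data sets, recomputed here. Of a structure only the changing bonds, and which of them have an atom in common, decide on membership; 10 non-hydrogen atoms is the largest member's size.

What is the reactant? It is a five-membered ring of three carbons and two nitrogens. Going round from C8, the ring runs through the methylene carbon to an imine nitrogen, on to a carbon bearing one hydrogen and double-bonded to that nitrogen, then to the nitrogen bearing hydrogen, which is bonded to C8.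

Which atoms react? They are C8, C5 and N6. In the reactant C5 is bonded to C8 and by a triple bond to N6, N6 is terminal, and neither atom carries a formal charge.

Which bonds change? C5-C8 breaks and N6-C8 forms. The two bonds have C8 in common.

What is new in the product? The new bond is N6-C8, through which C8 bears an isocyano group. N6 carries a formal positive charge, and C5, now terminal, carries a formal negative charge.

Geometries from B3LYP-D3(BJ)/def2-SVP; on them electronic energies in the gas phase, barriers from the minimum at the reactant end of the path.

The barrier of this step: 54.0 kcal/mol at B3LYP/def2-SVP; 53.2 kcal/mol at B3LYP-D3(BJ)/def2-SVP; the move, -0.8 kcal/mol. Of its class 297 steps are computed alike: for them that move has a median of -0.3 kcal/mol, and eight of ten lie between -1.0 kcal/mol and +0.4 kcal/mol: this step lies inside that span. In the median the class hardly moves, by -0.3 kcal/mol: what matters is the allowance; take the barrier at B3LYP/def2-SVP of a next step computed alike and add the median of its class; the barrier at B3LYP-D3(BJ)/def2-SVP should lie within 0.7 kcal/mol of that: in the class itself that held for eight of ten or more of the steps. Taken as it is, this step's barrier at B3LYP/def2-SVP misses the one at B3LYP-D3(BJ)/def2-SVP by 0.8 kcal/mol; the sum with the median, 53.7 kcal/mol, is 0.5 kcal/mol off, within the allowance. The 297 steps counted include this step.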